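In `COC(=O)[C:2]#[N+:6][S-:1]` a methyl ester group sits on C2, the carbon end of a three-atom chain: C2 is triple-bonded to N6, which carries a formal positive charge, and N6 is singly bonded to the terminal S1, which carries a formal negative charge. In `COC[C:8]1=[CH:4]CCC1` the reacting atoms are the two alkene carbons of a five-membered ring: C8 bears a methoxymethyl group and a ring methylene, and C4 bears one hydrogen and a second ring methylene. The reaction as drawn is `COC(=O)[C:2]#[N+:6][S-:1].COC[C:8]1=[CH:4]CCC1>>COC[C@@:8]12CCC[C@@H:4]1[C:2](C(=O)OC)=[N:6][S:1]2`. As drawn, from left to right, this step is a 1,3-dipolar cycloaddition of a nitrile sulfide to an alkene.

Each end of the chain meets one alkene carbon: the ester-bearing C2 bonds to C4, and S1 bonds to C8, the carbon with the methoxymethyl group. Two bonds form, C2-C4 and S1-C8, and no bond breaks. C4-C8 drops to a single bond. C2-N6, triple in the reactant as drawn, is a double bond in the product, and N6 stays bonded to S1. The ester group, the methoxymethyl group and the three ring methylene carbons take no part in these bond changes. New in the product is a five-membered ring of S1, N6, C2, C4 and C8, fused to the carbocycle at C4-C8, and the formal charges are gone. C8 now bears sulfur and three carbon neighbours; C4 bears three carbon neighbours and its hydrogen. Both are drawn as stereocentres of defined configuration.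

The geometries come from B3LYP-D3(BJ)/def2-SVP; the barriers, electronic energies in the gas phase, count from the complex of the two partners. Counted from the separated molecules this step's barrier at B3LYP-D3(BJ)/def2-SVP is 0.7 kcal/mol: the two first bind to a complex 7.4 kcal/mol below them, and it is from that complex that the climb to the saddle point starts; so the barriers here count from it. The depth of the complex is no sharp number here: in a double-zeta basis close partners borrow each other's basis functions, and that lowers both the complex and the transition state by a few kcal/mol against the separated molecules. +3.1 kcal/mol: by so much this step's barrier moves from B3LYP-D3(BJ)/def2-SVP, 8.1 kcal/mol, to ωB97M-V/def2-TZVP, 11.2 kcal/mol. Its class, 667 steps computed alike, has a median of +2.8 kcal/mol for that change, with eight of ten from +1.7 kcal/mol to +4.0 kcal/mol: this step lies inside that span. What to allow for on a next step of this class computed alike: 1.2 kcal/mol around the barrier at B3LYP-D3(BJ)/def2-SVP with the class's median added, as in eight of ten or more of these steps. This step's own sum, 10.9 kcal/mol, misses its barrier at ωB97M-V/def2-TZVP by 0.3 kcal/mol: within the allowance; with nothing added the two barriers lie 3.1 kcal/mol apart; this step is one of the 667 steps counted.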